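The exam question is to follow the step `F[C:8]F.CC[CH:7]=[C:6](C)C>>CC[C@H:7]1[C:8](F)(F)[C:6]1(C)C` along its path, from the reactant end to the product end, and to state where the transition state lies, how high the barrier stands and what the reaction energy is.

The answer starts at the reactant end, where the two partners stand as drawn. One of them, `F[C:8]F`, contains one carbon atom, C8, bonded to two fluorine atoms and to no other atom. The other, `CC[CH:7]=[C:6](C)C`, is an alkene with the double bond C7-C6. C7 carries one hydrogen and an ethyl group; C6 carries two methyl groups and no hydrogen. No bond joins C8 to C7 or to C6 at this end of the path.

The step drawn here, read from left to right, is an addition of a singlet carbene to an alkene (cyclopropanation).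

Setting the two sides of the arrow against each other gives the bonds that change. Two bonds form, C8-C7 and C8-C6, and C7-C6 drops to a single bond. On the right-hand side C8 is bonded to C7 and to C6, and it keeps its two fluorine atoms. The drawn product `CC[C@@H]1C(C)(C)C1(F)F` holds a three-membered ring; one ring carbon bears the two fluorine atoms, one bears the two methyl groups, and one bears the ethyl group and a hydrogen. The bonds to the ethyl and methyl groups are drawn alike on both sides.

In what follows, energies are given in electronic energy at B3LYP-D3(BJ)/def2-SVP in the gas phase and a barrier is counted from the complex of the two partners, unless something else is named. For the bonds, bond orders are Wiberg bond orders in the IAO basis and charges are IAO charges.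

The atoms to watch are C8, C7 and C6. Where on the path does the transition state lie? The transition state comes at 38% of the stretch of the path in which the bonds change. For C8 and its neighbours C7 and C6, the point at 38% of the stretch of the path in which the bonds change has an electronic energy at B3LYP-D3(BJ)/def2-SVP in the gas phase of 3.1 kcal/mol above the complex of the two partners, with 1.99 Å for C8-C7 (bond order 0.44), 2.54 Å for C8-C6 (0.31).

How high is the barrier? The calculation finds a barrier that comes to 3.1 kcal/mol above the complex of the two partners, in electronic energy at B3LYP-D3(BJ)/def2-SVP in the gas phase. Beside it stands a barrier that comes to 7.7 kcal/mol above the complex of the two partners, in electronic energy at ωB97M-V/def2-TZVP//B3LYP-D3(BJ)/def2-SVP in the gas phase.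

How far have the forming bonds come at this transition state? The two forming bonds have made 35% of their change in bond order at the transition state, on average: by that measure (under 40% early, over 60% late) it is early; where it lies on the way, in per cent of the stretch, is another measure. The path has a single stage.

How do C8-C7 and C8-C6 stand at a point beyond the transition state? The point at 75% of the stretch of the path in which the bonds change has an electronic energy at B3LYP-D3(BJ)/def2-SVP in the gas phase of 4.9 kcal/mol below the complex of the two partners, with 1.51 Å for C8-C7 (bond order 0.94), 2.12 Å for C8-C6 (0.64). The path goes on beyond the point at 75% of that stretch: the energy there is still 45.4 kcal/mol above the minimum at the product end of the path. The step comes to a reaction energy of -50.3 kcal/mol between the minima at the two ends of the path, in electronic energy at B3LYP-D3(BJ)/def2-SVP in the gas phase.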